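`CC(=O)C(C)(C)[c:3]1[n:6][s:9][c:8](=O)[o:7]1>>CC(=O)C(C)(C)[C:3]#[N+:6][S-:9].O=[C:8]=[O:7]`

`CC(C)(CC#N)[c:3]1[n:6][s:9][c:8](=O)[o:7]1>>CC(C)(CC#N)[C:3]#[N+:6][S-:9].O=[C:8]=[O:7]`

The two reactions drawn here belong to one class: read from left to right, each is a loss of carbon dioxide from a 1,3,4-oxathiazol-2-one to a nitrile sulfide.

The single change between the two structures is one group: an acetyl group in the acetyl member, a cyanomethyl group in the cyanomethyl member. Each reactant is built on a five-membered ring of two carbons, one nitrogen, one sulfur and one oxygen. Around the ring the atoms run C3, N6, S9, C8, O7, and O7 is bonded back to C3. C8 is a carbonyl carbon, with its second oxygen outside the ring. C3 bears a saturated carbon that also carries two methyl groups. The changed group stands on this saturated carbon, attached through its carbonyl carbon in the acetyl member and through its methylene carbon in the cyanomethyl member: it is next to C3, on no atom that gains or loses a bond. In both reactions C3-O7 and S9-C8 break, and the ring comes apart into two molecules. C3-N6 rises to a triple bond, and C8-O7 rises to a double bond. One product is carbon dioxide, made of C8, O7 and the carbonyl oxygen. The other is a nitrile sulfide, with C3 triply bonded to N6, a positive formal charge on N6 and a negative formal charge on the terminal S9; it keeps the changed group.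

At 1.0 kcal/mol or less a gap counts as too close to call; either member's barrier starts from the reactant at its lowest located minimum; the kind of energy and the level stay the same throughout: electronic energy, at B3LYP-D3(BJ)/def2-SVP; the energies in both media rest on the geometries optimised in the gas phase.

In the gas phase the barrier is 32.1 kcal/mol for the acetyl member and 33.6 kcal/mol for the cyanomethyl member: the two lie 1.5 kcal/mol apart, and the acetyl member has the lower barrier.

The barriers in a conductor-like polarizable continuum model of acetonitrile are 30.5 kcal/mol for the acetyl member and 31.8 kcal/mol for the cyanomethyl member; between the two lies a gap of 1.3 kcal/mol, the acetyl member being the lower.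

The change from the gas phase to the conductor-like model of acetonitrile moves the acetyl member's barrier by -1.6 kcal/mol and the cyanomethyl member's by -1.8 kcal/mol; the gap, the cyanomethyl member's barrier less the acetyl member's, goes from +1.5 kcal/mol to +1.3 kcal/mol: a move of 0.2 kcal/mol.

With 189 pairs of 157 reactions of this class counted, the sizes of the moves have these medians: 1.1 kcal/mol for a barrier, 0.5 kcal/mol for a gap; for eight of ten gaps the move is 1.3 kcal/mol or less; of the 73 pairs whose gap is called in the gas phase, the order in the conductor-like model of acetonitrile is the same in 51, the reverse in none and too close to call in 22; the count takes in this pair too.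

If a further pair of this class is in question, the estimate of the gap in the conductor-like model of acetonitrile is the gap in the gas phase, to within 1.3 kcal/mol in eight cases of ten; a barrier by itself moves by 1.1 kcal/mol in the median, at least twice as far as a gap (0.5 kcal/mol); what is counted is what the change of medium does to a pair's gap, not the error of the continuum model.

For this pair the gap's move is 0.2 kcal/mol: within the 1.3 kcal/mol that covers eight cases of ten; the order of the two holds, with the acetyl member the lower in the gas phase as in the conductor-like model of acetonitrile.

How often such an estimate holds was counted on some computed cases of the class; for further cases it may hold less often.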